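Both reactions start from the same chlorinated five-membered ring, `Cl[C:1]1=[CH:7]C[CH:9]=[CH:3]1`, with the chlorine on C1, and both join it to an aldehyde across the carbon-oxygen double bond. The labelled methyl case shows the atoms: `Cl[C:1]1=[CH:7]C[CH:9]=[CH:3]1.C[CH:6]=[O:2]>>C[C@H:6]1[C@H:7]2C[C@H:9]([CH:3]=[C:1]2Cl)[O:2]1`. Two new bonds are made at the ends of the diene. C7-C6 forms at one end and C9-O2 forms at the other. Around the ring, C7-C1 and C3-C9 drop to single bonds, C1-C3 rises to a double bond, and C6-O2 drops to a single bond. In both reactions the reacting atoms form a ring of six atoms, and the transition state is exo.

The one difference is the group on C6: a methyl group in `C[CH:6]=[O:2]` and a trifluoromethyl group in `[O:2]=[CH:6]C(F)(F)F`. C6 gains a bond in this reaction, and the group sits directly on that atom. What does this swap do to the barrier? Does the bond at C6 respond, or the bond at the oxygen? How evenly do the two new bonds form, and where does the step end?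

Energies are given in electronic energy at ωB97M-V/def2-TZVP//B3LYP-D3(BJ)/def2-SVP in the gas phase, unless something else is named, and a barrier is counted from the separated molecules. Swapping the aldehyde on the same ring, going from the methyl member to the trifluoromethyl member lowers the barrier in electronic energy above the separated molecules at ωB97M-V/def2-TZVP//B3LYP-D3(BJ)/def2-SVP in the gas phase by 10.0 kcal/mol, from 21.4 kcal/mol to 11.4 kcal/mol.

Now the two transition states, one bond at a time. Bond orders are Wiberg bond orders in the IAO basis, at B3LYP-D3(BJ)/def2-SVP. The bond to ask about at once is C7-C6, made at the carbon that carries the group. Here the calculation finds that the two members are about the same in the mean share of their change in bond order that the two forming bonds have made and the share of its change in bond order that C7-C6 has made, all at the transition state.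

Which of the two new bonds has come further in each reaction? C7-C6 is further along than C9-O2 at the transition state of the methyl member, and C7-C6 is further along than C9-O2 at the transition state of the trifluoromethyl member.

Then comes the bond at the oxygen. In the optimised structures, the share of its change in bond order that C9-O2 has made at the transition state of the methyl member, 35%, is larger than that at the transition state of the trifluoromethyl member, 28%.

How evenly are the two new bonds forming? The synchronicity at the transition state of the trifluoromethyl member, 0.69, is smaller than that at the transition state of the methyl member, 0.78. Along the path, the transition state is central in both members.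

Where does each step end? The reaction energy in electronic energy between the separate, relaxed molecules of the two sides at ωB97M-V/def2-TZVP//B3LYP-D3(BJ)/def2-SVP in the gas phase for the trifluoromethyl member, -20.8 kcal/mol, is lower than that for the methyl member, -11.6 kcal/mol.

Finally, taking the barrier at the level of the optimised structures, the barrier in electronic energy above the separated molecules at B3LYP-D3(BJ)/def2-SVP in the gas phase for the methyl member, 17.6 kcal/mol, is higher than that for the trifluoromethyl member, 6.2 kcal/mol.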